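`[Cu:3]<-1(<-[C:4]2N(c3c(cc(C)cc3C)C)C=CN2c2c(C)cc(C)cc2C)([B:6]2OC(C([O:7]2)(C)C)(C)C)<-[CH2:2]=[CH:8]1C[NH:5]C(N/C([NH:1]CCCCN)=N\[H])=O`

Three neighbours surround Cu3: the carbene carbon C4, the boron B6 of a boronate ester ring, and the alkene carbons C2 and C8, held side-on. We write the step on the board: `[Cu:3]<-1(<-[C:4]2N(c3c(cc(C)cc3C)C)C=CN2c2c(C)cc(C)cc2C)([B:6]2OC(C([O:7]2)(C)C)(C)C)<-[CH2:2]=[CH:8]1C[NH:5]C(N/C([NH:1]CCCCN)=N\[H])=O>>[Cu:3](<-[C:4]1N(C=CN1c1c(C)cc(C)cc1C)c1c(cc(C)cc1C)C)[C@@H:8](C[NH:5]C(=O)N/C([NH:1]CCCCN)=N\[H])[CH2:2][B:6]1OC(C)(C([O:7]1)(C)C)C`. What happens here is the shift of a boryl group from copper to the end carbon of a bound alkene. In the drawing C2-B6 forms while Cu3-B6 and Cu3-C2 break. C2 carries two hydrogens, and C8 carries one hydrogen and a side chain. That chain ends in an acylated guanidine with an aminobutyl tail, with H5 on the urea nitrogen and H1 on a guanidine nitrogen. The boron ring supplies O7, and the end drawing keeps Cu3 on C4 and C8. The ligands on Cu3 at the start include a dimesityl imidazolylidene carbene. This is a single step of the cycle, from a complex taken as already formed.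

Which alkene carbon takes the boron? The direction of addition was set by the drawing and not chosen by the calculation, and the direction that puts Cu3 on C2 is not part of this account. Could another site of this chain react first? No other reactive group of the molecule was examined. Which spin state do we assign? The complex was treated as a singlet throughout. Energies and coordinates were taken from OrbMol v2 (a neural network potential); OrbMol v2 imitates ωB97M-V/def2-TZVPD, and a small network taught at that level on similar steps corrected both geometries and energies.

Now we follow the core around Cu3. What happens to the copper-boron bond on the way up? Cu3-B6 is 2.04 Å in the first minimum and 2.06 Å at the saddle. In the first minimum Cu3-C2 is 2.07 Å, at the saddle point 1.98 Å, in the second minimum 3.00 Å. C2-B6 is 1.56 Å in the second minimum. The saddle-point length of C2-B6 is left out, as the method fixes it less well. Cu3-C8 is 2.14 Å in the first minimum, 2.02 Å at the saddle and 1.96 Å in the second minimum. C8-C2 is 1.48 Å at the saddle, against 1.38 Å in the first minimum and 1.56 Å in the second minimum. Cu3-C4 is 1.98 Å in the first minimum, 1.89 Å in the transition state and 1.93 Å in the second minimum.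

Does the side chain take part, through its hydrogens and O7? In the first minimum H5···O7 is 4.2 Å, at the transition state 2.9 Å, in the second minimum 2.0 Å. The distance H1···O7 passes from 2.2 Å in the first minimum to 3.3 Å at the saddle and to 3.7 Å in the second minimum.

What does the path cost? Gas-phase electronic energy is meant, measured from the starting minimum. On the board we write a climb of 14.2 kcal/mol to the saddle point. The path started from one initial conformer. The second minimum sits 20.0 kcal/mol below the first. The profile also holds a barrier that comes to 34.2 kcal/mol for the way back. The electronic energies hold no zero-point energy.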